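Start with what sits where in `[H]/N=[CH:1]\[C:7](O)=[C:6](\C)[O:3]C`. C1 is the carbon of the imine group and carries one hydrogen. It is bonded to C7, which bears a hydroxyl group and is doubly bonded to C6. C6 carries a methyl group and the methoxy oxygen O3. So the chain runs C1, C7, C6, O3, and the two ends of that chain, C1 and O3, are unbonded in the starting material.

The products are `[H]/N=[CH:1]\[O:3]C` and `C[C:6]#[C:7]O`. Reading one side against the other gives the bookkeeping. C1-O3 forms, which hands the methoxy group over to the imine carbon. C7-C1 breaks and C6-O3 breaks, which frees the two middle carbons. C7-C6 is drawn as a double bond in the reactant and as a triple bond in the alkyne that leaves, with the hydroxyl group still on C7 and the methyl group still on C6. At the saddle point the reacting atoms C1, C7, C6 and O3 form a ring of four atoms.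

The saddle point and the minima on both sides were optimised at B3LYP-D3(BJ)/def2-SVP; the other levels are single points on those structures. A word on conventions comes next: unless something else is named, an energy here is an electronic energy at B3LYP-D3(BJ)/def2-SVP in the gas phase, and a barrier is counted from the minimum at the reactant end of the path.

Anyone who wants to quote a barrier for this fragmentation has to ask a few things. How high is the climb at the level that gave the structures? What does the dispersion term contribute to it? And what does the number become when the same structures are handed to two other levels?

The shifts come before the barriers. On the dispersion term, at B3LYP-D3(BJ)/def2-SVP, in electronic energy, the D3(BJ) dispersion term moves the barrier, counted from the minimum at the reactant end of the path, by 0.7 kcal/mol, which counts as about the same. Next, in electronic energy in the gas phase, the change from B3LYP-D3(BJ)/def2-SVP to M06-2X/def2-TZVP//B3LYP-D3(BJ)/def2-SVP raises the barrier, counted from the minimum at the reactant end of the path, by 5.3 kcal/mol. For the remaining level, in electronic energy in the gas phase, the change from B3LYP-D3(BJ)/def2-SVP to ωB97M-V/def2-TZVP//B3LYP-D3(BJ)/def2-SVP raises the barrier, counted from the minimum at the reactant end of the path, by 2.4 kcal/mol.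

Now the barriers themselves, one level after another: keeping the structures of the saddle point and of the minima on both sides as B3LYP-D3(BJ)/def2-SVP gave them, the barrier in electronic energy above the minimum at the reactant end of the path in the gas phase is 87.3 kcal/mol at B3LYP-D3(BJ)/def2-SVP, 88.0 kcal/mol at B3LYP/def2-SVP, 92.6 kcal/mol at M06-2X/def2-TZVP and 89.7 kcal/mol at ωB97M-V/def2-TZVP.

What does the step cost or return between its two ends? The calculation finds a 26.0 kcal/mol reaction energy in electronic energy between the minima at the two ends of the path at B3LYP-D3(BJ)/def2-SVP in the gas phase. With the dispersion term left out, the same structures give a 23.4 kcal/mol reaction energy in electronic energy between the minima at the two ends of the path at B3LYP/def2-SVP//B3LYP-D3(BJ)/def2-SVP in the gas phase. The next single point yields a 24.0 kcal/mol reaction energy in electronic energy between the minima at the two ends of the path at M06-2X/def2-TZVP//B3LYP-D3(BJ)/def2-SVP in the gas phase. The closing entry for this step is a 26.0 kcal/mol reaction energy in electronic energy between the minima at the two ends of the path at ωB97M-V/def2-TZVP//B3LYP-D3(BJ)/def2-SVP in the gas phase.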